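The bonds to make and break stand in the drawing on our board, `CO/[C:5](=[N:1]\C)[N-:7][N+:8]#[C:4]c1cccc(F)c1>>CO[c:5]1[n:1](C)[c:4](-c2cccc(F)c2)[n:8][n:7]1`: C4-N1 is the new bond. Looking for a bond to break, we find none in the drawing.

Let us walk along the open chain. C5 carries the methoxy group, a double bond to N1 and a single bond to N7. N1 carries a methyl group. N7 has a negative formal charge and is joined to N8, which has a positive formal charge and a triple bond to C4. C4 bears the fluorophenyl ring. When C4-N1 closes, the atoms N1, C5, N7, N8 and C4 make a five-membered ring, and both formal charges are gone. In one drawing of that ring, C5-N1 drops to a single bond, N7-C5 rises to a double bond and C4-N8 drops to a double bond.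

The step drawn here, read from left to right, is a ring closure of an N-imidoyl nitrile imine to a 4H-1,2,4-triazole.

We have one set of structures to work with. The saddle point and the minima on both sides are optimised at B3LYP-D3(BJ)/def2-SVP, and every other level we use is a single point on those geometries. Two such levels stand on the board, B3LYP/6-31G(d) and B3LYP-D3(BJ)/6-31G(d). How far does the barrier of this step move when we leave the geometry's own level for the first of them? How far for the second? And where does the reaction energy stand at each?

Here the level is B3LYP-D3(BJ)/def2-SVP in the gas phase, energies are told in electronic energy and a barrier is measured from the reactant at its lowest located minimum, save where something else is named.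

We take the shifts ahead of the barriers, in the order in which we wrote the two levels down.

From B3LYP-D3(BJ)/def2-SVP to B3LYP/6-31G(d)//B3LYP-D3(BJ)/def2-SVP the barrier, counted from the reactant at its lowest located minimum, moves by 0.7 kcal/mol: the two values count as about the same; both barriers are in electronic energy in the gas phase.

Now the second of the two.

From B3LYP-D3(BJ)/def2-SVP to B3LYP-D3(BJ)/6-31G(d)//B3LYP-D3(BJ)/def2-SVP the barrier, counted from the reactant at its lowest located minimum, moves by 0.9 kcal/mol: the two values count as about the same; both barriers are in electronic energy in the gas phase.

Now the barriers themselves, with the geometry's own level named ahead of the two others. In the calculation, one set of structures, the saddle point and the minima on both sides as optimised at B3LYP-D3(BJ)/def2-SVP, gives a barrier in electronic energy above the reactant at its lowest located minimum in the gas phase of 5.5 kcal/mol at B3LYP-D3(BJ)/def2-SVP, 6.2 kcal/mol at B3LYP/6-31G(d) and 4.6 kcal/mol at B3LYP-D3(BJ)/6-31G(d).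

Now the reaction energies, in the same order of levels.

The step from the open chain to the ring has a reaction energy of -51.3 kcal/mol in electronic energy between the reactant and the product, each at its lowest located minimum at B3LYP-D3(BJ)/def2-SVP in the gas phase. On the same structures, the calculation also gives a reaction energy of -50.4 kcal/mol in electronic energy between the reactant and the product, each at its lowest located minimum at B3LYP/6-31G(d)//B3LYP-D3(BJ)/def2-SVP in the gas phase. Beside these two stands a reaction energy of -53.1 kcal/mol in electronic energy between the reactant and the product, each at its lowest located minimum at B3LYP-D3(BJ)/6-31G(d)//B3LYP-D3(BJ)/def2-SVP in the gas phase.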